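Start with what sits where in `[OH+]=C([CH:5]=[CH2:7])/[C:9](F)=[CH:8]/C(F)(F)F>>OC1=[C:9](F)[C@H:8](C(F)(F)F)[CH2:7][CH+:5]1`. C8 carries one hydrogen and the trifluoromethyl group, and its double-bond neighbour C9 carries a fluorine. C7 is a terminal methylene, double-bonded to C5, which carries one hydrogen. C5 and C9 both hang on the central carbon, and that carbon is double-bonded to an oxygen that bears a hydrogen and the formal positive charge. So the two reacting ends are a plain methylene on one side and a carbon with the trifluoromethyl group on the other.

As drawn, from left to right, this step is a Nazarov cyclisation.

Now the bookkeeping from the drawing. C7-C8 forms, and nothing breaks. The product has a five-membered ring. C7-C5 drops to a single bond, and C9-C8 drops to a single bond. The carbon bearing the oxygen keeps that oxygen as a hydroxyl group and now has a ring double bond to C9. The formal positive charge has moved from oxygen to C5. C8 ends up as a ring carbon with four different groups.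

Open questions for the saddle point. How long is the new bond there? How far has it come, and what is left of the two drawn double bonds? Does either end of the new bond change its charge on the way in? How high is the climb, and where does the step end?

The saddle point shows C7-C8 measuring 2.21 Å at the transition state, to set beside C7-C8 measuring 1.54 Å at the product end of the path. Bond orders are Wiberg bond orders in the IAO basis and charges are IAO charges, at B3LYP-D3(BJ)/def2-SVP. For the new bond the calculation has a bond order of 0.38 for C7-C8 at the transition state, and C7-C8 has made 36% of its change in bond order. The two drawn double bonds stand at a bond order of 1.45 for C7-C5 and a bond order of 1.41 for C9-C8.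

On to the charges at the two ends of the new bond. The methylene end starts with -0.13 e on C7 at the reactant end of the path and then carries -0.14 e on C7 at the transition state. The other end starts with -0.12 e on C8 at the reactant end of the path and then carries -0.14 e on C8 at the transition state.

Where does that place the saddle point along the path? This is an early transition state, and the path runs in one stage.

Last, the energies. Unless something else is named, an energy here is an electronic energy at ωB97M-V/def2-TZVP on geometries from B3LYP-D3(BJ)/def2-SVP in the gas phase, and a barrier is counted from the minimum at the reactant end of the path. The ring closure has a 16.5 kcal/mol barrier in electronic energy above the minimum at the reactant end of the path at ωB97M-V/def2-TZVP//B3LYP-D3(BJ)/def2-SVP in the gas phase. The step ends with a reaction energy of -16.5 kcal/mol in electronic energy between the minima at the two ends of the path at ωB97M-V/def2-TZVP//B3LYP-D3(BJ)/def2-SVP in the gas phase.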